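A carbonyl group sits directly on a reacting atom in each of the two reactants, and a methyl group sits on the nitrogen next to one of those atoms: `CCC(=O)[N-:6][N+:5](C)=[CH2:1].COC(=O)[CH:2]=[CH2:7]>>CCC(=O)[N:6]1[N:5](C)[CH2:1][CH2:7][C@H:2]1C(=O)OC`.

The step drawn here, read from left to right, is a 1,3-dipolar cycloaddition of an azomethine imine to an alkene.

In the azomethine imine, the propanoyl group stands on N6, which bears the formal negative charge. N5 bears the formal positive charge and the methyl group, and a double bond joins it to the methylene carbon C1. In the alkene, the methoxycarbonyl group stands on C2, and C7 is the methylene end of the double bond. The product is one molecule with no formal charges, built around a five-membered ring of N6, N5, C1, C7 and C2. Two bonds are new on the product side. C1-C7 forms between the two methylene carbons, and N6-C2 forms between the acylated nitrogen and the carbon that bears the ester group. The new N6-C2 bond therefore joins the two ring atoms that carry the carbonyl groups. No bond is cut through entirely: C1-N5 drops to a single bond, and C7-C2 drops to a single bond. C2 is a stereocentre in the product, and the drawing specifies one configuration there.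

Throughout this class two molecules become one; geometries, harmonic frequencies and energies are all computed at B3LYP-D3(BJ)/def2-SVP in the gas phase; for both reaction energies the reactant side's energy is taken off the product side's: a difference between the separate, relaxed molecules of the two sides; each species counts as an ideal gas at 1 atm, 298.15 K. The electronic reaction energy of this step, -47.8 kcal/mol, becomes -29.6 kcal/mol in free energy: the correction amounts to +18.2 kcal/mol. +14.6 kcal/mol is the entropy term by itself: two freely moving molecules have become one, which trades translation and rotation for vibration; the rest of the correction, +3.6 kcal/mol, is zero-point energy and thermal enthalpy. Class aside, over 22,021 computed steps in which two molecules become one, none larger than 28 non-hydrogen atoms, the median correction is +18.1 kcal/mol, four in five from +16.1 kcal/mol to +19.7 kcal/mol; so a step of no known class is estimated by its electronic reaction energy plus 18.1 kcal/mol, with 2.0 kcal/mol as the margin. That count is mostly of cycloadditions, though, and a whole class of any kind can lie outside its margin, often at about 15 kcal/mol. In this class by itself 238 steps are counted: a median correction of +18.7 kcal/mol, with four in five from +17.7 kcal/mol to +19.7 kcal/mol; this step's own correction lies inside that range. On a further step of the class the estimate of the reaction energy in free energy is its electronic reaction energy plus 18.7 kcal/mol, give or take 1.0 kcal/mol, as far as that range reaches from the median; the two margins come from how far the corrections scatter; the error of the level itself is in neither. This step by the coarser rule: -29.7 kcal/mol, against -29.6 kcal/mol from the calculation, a gap of 0.1 kcal/mol, inside that rule's margin of 2.0 kcal/mol. By the class's rule the estimate is -47.8 kcal/mol plus 18.7 kcal/mol, or -29.1 kcal/mol: a gap of 0.5 kcal/mol to the computed -29.6 kcal/mol, inside that rule's margin of 1.0 kcal/mol; the nearer estimate is the coarser one.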